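The question is how `C[c:10]1[n:8][cH:1][cH:3][n:4][n:6]1` and `[CH2:5]=[CH:9]C(=O)OC` combine to give `COC(=O)[C@@H]1C[C@@H]2C=N[C@@]1(C)N=N2`, and how high the barrier of that step is.

The molecule `C[c:10]1[n:8][cH:1][cH:3][n:4][n:6]1` is a six-membered ring with three nitrogen atoms and one methyl group. In this ring C10 carries the methyl group and stands between N8 and N6. Its partner atom C3 carries a hydrogen and has N4 and C1 as neighbours. In `[CH2:5]=[CH:9]C(=O)OC` C9 carries the ester group, and C5 is the unsubstituted methylene end of the alkene.

The drawn product shows what has to change. C10-C9 and C3-C5 are the two new bonds. In the product C10 and C3 are linked by three bridges: N6 and N4, N8 and C1, C9 and C5. C9-C5 drops to a single bond. N6-N4 and N8-C1 each rise to a double bond. C10-N6, C10-N8, N4-C3 and C1-C3 each drop to a single bond.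

From these structures the forecaster reasoned that the ring would serve as the diene across C10 and C3, and that the alkene would be the dienophile. The forecaster expected both new bonds to develop through one transition state with no intermediate. It reasoned that the methyl group on C10 would burden C10-C9. C3-C5 between the two unsubstituted carbons should therefore form before C10-C9. The forecaster pictured a transition state central on the path because the ring would be given up while two new sigma bonds formed. Both partners should be electron poor, with the ring the more so. The forecaster expected that poor electronic match to set the barrier.

Now for the calculation. What follows is electronic energy at B3LYP-D3(BJ)/def2-SVP in the gas phase wherever nothing else is named, with each barrier counted from the complex of the two partners. By bond order is meant the Wiberg bond order in the IAO basis, by charge the IAO charge.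

Along the path, the atoms to watch are the two pairs that join, C10 with C9 and C3 with C5. In the calculation, at 2% of the stretch of the path in which the bonds change the electronic energy at B3LYP-D3(BJ)/def2-SVP in the gas phase is 8.2 kcal/mol above the complex of the two partners, with C10-C9 at 2.70 Å (bond order 0.04), C3-C5 at 2.57 Å (0.07).

How many stages does the path have? The blind forecast that the path would run in one stage holds: the path runs in one stage.

Where on the path does the crest stand? The transition state lies at 52% of the stretch of the path in which the bonds change. The blind forecast that the transition state would be central holds: judged by how far the bond changes have come, the transition state is central.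

How high is that crest? The climb comes out as a 22.1 kcal/mol barrier in electronic energy above the complex of the two partners at B3LYP-D3(BJ)/def2-SVP in the gas phase. Next to it stands a 23.6 kcal/mol barrier in electronic energy above the complex of the two partners at ωB97M-V/def2-TZVP//B3LYP-D3(BJ)/def2-SVP in the gas phase. On the height of the crest, the blind forecast of 26.0 kcal/mol for the barrier in electronic energy above the complex of the two partners at B3LYP-D3(BJ)/def2-SVP in the gas phase was 3.9 kcal/mol too high.

Do the two new carbon-carbon bonds change together or one after the other? The blind forecast that C3-C5 would change before C10-C9 along the path has the numbers leaning in its favour: they put C3-C5 ahead, though not by enough on every measure for a firm call.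

The remaining thing to read is the product side of the crest, with the same two pairs of atoms in view. There, at 97% of the stretch of the path in which the bonds change the electronic energy at B3LYP-D3(BJ)/def2-SVP in the gas phase is 1.8 kcal/mol above the complex of the two partners, with C10-C9 at 1.78 Å (bond order 0.80), C3-C5 at 1.58 Å (0.92).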